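The question is which bonds change in the step `[N-:7]=[N+:1]=[O:3].CC(C)(C)OC(=O)[C:8](C)=[CH2:5]>>CC(C)(C)OC(=O)[C@:8]1(C)[O:3][N:1]=[N:7][CH2:5]1`, how far they have come at the transition state, and how high the barrier is.

C8 carries a methyl group and the tert-butyl ester group, and C5 is a methylene end with no substituent. In the other molecule, O3 and N7 are the two end atoms, joined through N1. Partner A is `[N-:7]=[N+:1]=[O:3]`, which bears N1, O3 and N7, and partner B is `[CH2:5]=[C:8](C)C(=O)OC(C)(C)C`, which bears C5 and C8. As drawn, from left to right, this step is a 1,3-dipolar cycloaddition of nitrous oxide to an alkene.

Two bonds form, O3-C8 and N7-C5, and the product ring holds O3, N1, N7, C5 and C8. As drawn, C8-C5 drops to a single bond and O3-N1 drops to a single bond.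

The forecaster reasoned that nitrous oxide was a very stable and poor dipole. It thought the barrier would be governed by that poor reactivity. It reasoned, probably mistakenly, that N7 was the nucleophilic end of the dipole, which in nitrous oxide is usually taken to be the oxygen. It also reasoned that the ester group made C5 the electrophilic end of the alkene. The forecaster expected N7-C5 to run ahead of O3-C8 because, on its premise about N7, the oxygen end would be the weaker nucleophile, and because C8 would carry two substituents. It expected the N7-C5 distance at the transition state to be clearly shorter than the O3-C8 distance.

Now the transition state, where the reacting atoms form a ring of five atoms. The shape is s-cis: the carbonyl oxygen of the ester group stands on the same side of its bond to C8 as the double bond C8-C5. The path runs in one stage. The optimised structure has 2.16 Å for O3-C8 and 1.92 Å for N7-C5 at the transition state. On the oxygen side, the forecast of 2.45 Å for O3-C8 turned out 0.29 Å too long. The forecast of 2.15 Å for N7-C5 turned out 0.23 Å too long. Against these distances stand O3-C8 measuring 1.45 Å at the product end of the path and N7-C5 measuring 1.47 Å.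

How far has each bond come? By bond order is meant the Wiberg bond order in the IAO basis, by charge the IAO charge, at B3LYP-D3(BJ)/def2-SVP. The calculation finds O3-C8 with a bond order of 0.28 at the transition state and N7-C5 with a bond order of 0.49. Of the bonds already present in the reactants, the saddle point has O3-N1 with a bond order of 1.40, C8-C5 with a bond order of 1.42 and N7-N1 with a bond order of 2.06. O3-C8 has made 31% of its change in bond order, and N7-C5 has made 49% of its change in bond order. The blind forecast that N7-C5 would be further along than O3-C8 at the transition state holds: at the transition state, O3-C8 is less advanced than N7-C5. On average the two forming bonds stand at 40% of their change in bond order at the transition state, and the transition state is central.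

How high is the climb to this point? Unless something else is named, an energy here is an enthalpy at ωB97M-V/def2-TZVP on geometries from B3LYP-D3(BJ)/def2-SVP in the gas phase and a barrier is counted from the separated molecules. The calculation places the step at a 27.8 kcal/mol barrier at ωB97M-V/def2-TZVP//B3LYP-D3(BJ)/def2-SVP in the gas phase, in enthalpy, above the separated molecules. The blind forecast of 28.0 kcal/mol for the barrier in enthalpy above the separated molecules at ωB97M-V/def2-TZVP//B3LYP-D3(BJ)/def2-SVP in the gas phase turned out 0.2 kcal/mol too high, which counts as a hit. The step ends with a reaction energy of -8.9 kcal/mol at ωB97M-V/def2-TZVP//B3LYP-D3(BJ)/def2-SVP in the gas phase, in enthalpy, between the separate, relaxed molecules of the two sides.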